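`O=[C:4]1[C@H:11]2[C:3](c3ccccc3)=[CH:5][C@@H:9]([O:8]1)[CH:7]=[C:10]2C(F)(F)F`

C11 carries one hydrogen and is bonded to C3, which bears a phenyl group, and to C10, which bears a trifluoromethyl group, in the step `O=[C:4]1[C@H:11]2[C:3](c3ccccc3)=[CH:5][C@@H:9]([O:8]1)[CH:7]=[C:10]2C(F)(F)F>>O=[C:4]=[O:8].FC(F)(F)[c:10]1[cH:11][c:3](-c2ccccc2)[cH:5][cH:9][cH:7]1`.

The step drawn here, read from left to right, is a retro-Diels-Alder loss of carbon dioxide from the bicyclic adduct of a 2-pyrone and an alkyne.

What is the reactant built from? It has two bridgehead carbons, C11 and C9, each carrying one hydrogen, and these are its two stereocentres. Three bridges of two atoms each run between them. One is C3 and C5, joined by a double bond. One is C10 and C7, also joined by a double bond. The third is the ester group, with C4 bonded to C11 and O8 bonded to C9. Any two bridges make a ring with the bridgeheads, and each of the three rings has six atoms.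

What sits at the other bridgehead? C9 is bonded to O8, to C5 and to C7, and C5 and C7 each carry one hydrogen. The phenyl and trifluoromethyl groups stand on the bridge atoms bonded to C11, and the bridge atoms bonded to C9 carry hydrogen alone.

Which bonds break? Two do, C11-C4 and C9-O8, and these are the two bonds that tie the ester bridge to the bridgeheads. No new bond between separate atoms forms as drawn.

What becomes of the ester bridge? C4 keeps its carbonyl oxygen, and O8-C4 rises to a double bond. The bridge departs as `O=C=O`.

What becomes of the six carbons that remain? C11-C3, C11-C10, C5-C9 and C9-C7 are single in the reactant and gain double-bond character. C3-C5 and C10-C7 are double in the reactant and lose part of their double-bond character.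

What is new in the product? It has a benzene ring, `FC(F)(F)[c:10]1[cH:7][cH:9][cH:5][c:3](-c2ccccc2)[cH:11]1`, and C11, now free of the ester bridge, stands in that ring between the carbons bearing the phenyl and trifluoromethyl groups. The product has no stereocentre.

B3LYP-D3(BJ)/def2-SVP for energies, geometries and harmonic frequencies alike, an ideal gas at 298.15 K and 1 atm; in this class one molecule passes through the saddle point, and barriers count from the reactant at its lowest located minimum. From electronic to Gibbs free energy a barrier adds three changes: zero-point energy, thermal enthalpy, and entropy times minus the temperature. In electronic energy 14.0 kcal/mol, in free energy 12.4 kcal/mol: this reaction's correction comes to -1.6 kcal/mol. Over 163 counted reactions of the class: a median of -1.9 kcal/mol, -2.2 kcal/mol to -1.5 kcal/mol for four in five; here it lies inside that range. What to try on a further reaction of the class: take off 1.9 kcal/mol, allow a margin of 0.4 kcal/mol; at least four cases in five stayed inside that. What the median correction gives here, 12.1 kcal/mol, misses the computed 12.4 kcal/mol by 0.3 kcal/mol: inside the margin.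

How often such an estimate holds was counted on some computed cases of the class; for further cases it may hold less often.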